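I start at the reactant end, with every bond still as drawn. The structure is `C=C1[C@H:6]([O-:9])[C@H:8]([CH3:7])[N@H+:1]1C`. I see a ring of four atoms. N1 is in it, carries a hydrogen and a methyl group, and has a formal positive charge. C8 is its ring neighbour and bears the methyl carbon C7, which holds H7. C6 is the next ring atom and bears O9, with a formal negative charge. The fourth ring carbon carries an exocyclic methylene group.

Now the product, `C=C([CH:6]([OH:9])[CH:8]=[CH2:7])[NH:1]C`. The ring is gone. O9 has become a hydroxyl oxygen. C8 and C7 are a vinyl group. N1 is a neutral amine on the carbon with the methylene group.

I list the changes. O9-H7 forms. C7-H7 breaks. N1-C8 breaks, and that opens the ring. C8-C7 rises to a double bond. That is an elimination inside one molecule, with the oxygen as the base and the nitrogen as the leaving group.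

I have three questions. Where on the path does the transition state lie? How high is it? Does the ring open while the hydrogen moves, or does one of the two events trail the other?

I need conventions before any number. For the bonds, by bond order is meant the Wiberg bond order in the IAO basis, by charge the IAO charge. For the energies, unless something else is named, an energy here is an electronic energy at B3LYP-D3(BJ)/def2-SVP in the gas phase, and a barrier is counted from the minimum at the reactant end of the path.

I walk to the top of the path. There I want to know where H7 stands between C7 and O9, and how long N1-C8 has become. The calculation gives that at 27% of the stretch of the path in which the bonds change the electronic energy at B3LYP-D3(BJ)/def2-SVP in the gas phase is 17.2 kcal/mol above the minimum at the reactant end of the path, with O9-H7 at 1.23 Å (bond order 0.45), N1-C8 at 1.63 Å (0.75), C7-H7 at 1.46 Å (0.44). As for its place, the transition state comes at 27% of the stretch of the path in which the bonds change.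

Next, the height. For this climb the calculation gives a barrier of 17.2 kcal/mol in electronic energy above the minimum at the reactant end of the path at B3LYP-D3(BJ)/def2-SVP in the gas phase. On the same geometries it gives a barrier of 18.6 kcal/mol in electronic energy above the minimum at the reactant end of the path at ωB97M-V/def2-TZVP//B3LYP-D3(BJ)/def2-SVP in the gas phase.

Now the sequence. I take the two bonds to H7 as a pair, and the calculation finds that along the path C7-H7 and O9-H7 change together. Then I set the ring bond against the new bond to oxygen, and the calculation finds that along the path N1-C8 lags behind O9-H7.

One place is left, the product end. I look at the gap between N1 and C8, at the hydroxyl group on O9, and at the energy. The calculation gives that at 98% of the stretch of the path in which the bonds change the electronic energy at B3LYP-D3(BJ)/def2-SVP in the gas phase is -18.8 kcal/mol above the minimum at the reactant end of the path, with O9-H7 at 0.97 Å (bond order 0.83), N1-C8 at 2.22 Å (0.09), C7-H7 at 2.18 Å (0.02).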